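`COC(=O)c1ccc([C@@H:6]2[CH:9]=[CH:2][CH2:3][CH:8]=[CH:10]2)cc1>>COC(=O)c1ccc(-[c:6]2[cH:9][cH:2][cH:3][cH:8][cH:10]2)cc1.[H][H]`

`c1coc([C@H:6]2[CH:9]=[CH:2][CH2:3][CH:8]=[CH:10]2)c1>>c1coc(-[c:6]2[cH:9][cH:2][cH:3][cH:8][cH:10]2)c1.[H][H]`

Each of the two reactions drawn here, read from left to right, is a loss of dihydrogen from a cyclohexa-1,4-diene to an arene.

One group is swapped, and that is the single change: the substituent on C6 is 4-(methoxycarbonyl)phenyl in the 4-(methoxycarbonyl)phenyl member and 2-furyl in the 2-furyl member. Each reactant has a six-membered carbon ring, with its atoms in the order C6, C9, C2, C3, C8, C10. C9-C2 and C8-C10 are the two ring double bonds. C6 and C3 stand opposite each other, and each lies between those double bonds. C6 carries H6 and the group; C3 is a methylene carbon with H3 and one further hydrogen.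

The drawn changes are common to both reactions: H6-H3 forms, H6-C6 breaks and C3-H3 breaks. C6-C9, C6-C10, C2-C3 and C3-C8 gain double-bond character.

The group stands directly on C6, one of the two ring atoms that gives up a hydrogen. The bond from C6 to the group stays in place. In the 4-(methoxycarbonyl)phenyl member, the group is a benzene ring with a methyl ester on the ring carbon opposite the attachment point, and that ester carbon takes no part in the bond changes. In the 2-furyl member, the group is a furan ring joined through the carbon next to its oxygen.

Each reaction gives dihydrogen, made from H6 and H3. The other product has C6, C9, C2, C3, C8 and C10 in a benzene ring, bonded through C6 to the unchanged group.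

Which barrier is the lower is said only for gaps over 1.0 kcal/mol; either member's barrier starts from the reactant at its lowest located minimum; electronic energy and the level B3LYP-D3(BJ)/def2-SVP apply to every barrier here; both media use one set of geometries, optimised in the gas phase.

In the gas phase, the 4-(methoxycarbonyl)phenyl member has a barrier of 45.2 kcal/mol and the 2-furyl member one of 42.8 kcal/mol: the two lie 2.4 kcal/mol apart, and the 2-furyl member has the lower barrier.

The 4-(methoxycarbonyl)phenyl member's barrier stands at 45.1 kcal/mol and the 2-furyl member's at 42.6 kcal/mol in a conductor-like polarizable continuum model of toluene; the gap is 2.5 kcal/mol, and the lower barrier is the 2-furyl member's.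

The barriers move by -0.1 kcal/mol for the 4-(methoxycarbonyl)phenyl member and by -0.2 kcal/mol for the 2-furyl member between the gas phase and the conductor-like model of toluene; taken as the 2-furyl member's barrier less the 4-(methoxycarbonyl)phenyl member's, the gap is -2.4 kcal/mol in the gas phase and -2.5 kcal/mol in the conductor-like model of toluene, a move of 0.1 kcal/mol.

Over 107 counted pairs, made of 71 reactions of this class, by size, the median move is 0.2 kcal/mol for a barrier and 0.1 kcal/mol for a gap, and eight gaps of ten move by 0.1 kcal/mol or less; the order that is called in the gas phase, in 45 pairs, stands in the conductor-like model of toluene in 44, is turned round in none and is too close to call in 1; this pair is one of those counted.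

If a further pair of this class is in question, carry the gap over from the gas phase to the conductor-like model of toluene unchanged and allow 0.1 kcal/mol, which covers eight cases of ten; a barrier by itself moves by 0.2 kcal/mol in the median, at least twice as far as a gap (0.1 kcal/mol); none of these numbers says how accurate the continuum model is.

With 0.1 kcal/mol, the move of this pair's gap lies within the allowance of 0.1 kcal/mol; and the order stands: the lower barrier is the 2-furyl member's in the gas phase and in the conductor-like model of toluene.

How often such an estimate holds was counted on some computed cases of the class; for further cases it may hold less often.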